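What stands on and next to the reacting atoms? The reaction as drawn is `O=c1o[c:6](C(F)(F)F)[cH:8][cH:7][cH:1]1.OC[C:9]#[CH:3]>>O=C1O[C@:6]2(C(F)(F)F)[CH:8]=[CH:7][C@H:1]1[C:9](CO)=[CH:3]2`. The step drawn here, read from left to right, is a Diels-Alder reaction of a 2-pyrone with an alkyne.

The pyrone `O=c1[cH:1][cH:7][cH:8][c:6](C(F)(F)F)o1` is a ring of five carbons and one oxygen. The trifluoromethyl group sits on C6, and C6 is also bonded to the ring oxygen. C1 bears a hydrogen and is bonded to the lactone carbonyl carbon. C7 and C8 link C1 to C6, and each bears a hydrogen. In the alkyne `[CH:3]#[C:9]CO`, C9 bears the hydroxymethyl group and C3 bears a hydrogen.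

Which atoms of the two molecules join? C1-C9 forms, which bonds the alkyne carbon with the hydroxymethyl group to the ring carbon beside the carbonyl. C6-C3 forms, which bonds the alkyne carbon with the hydrogen to the ring carbon with the trifluoromethyl group.

What becomes of the bonds already present? Written with localised bonds, the pyrone has double bonds at C1-C7 and C8-C6 and a single bond at C7-C8. C1-C7 drops to a single bond, and C8-C6 drops to a single bond. C7-C8 rises to a double bond. C9-C3, a triple bond in the alkyne, drops to a double bond.

What is new in the product `O=C1O[C@:6]2(C(F)(F)F)[CH:8]=[CH:7][C@H:1]1[C:9](CO)=[CH:3]2`? It holds a new six-membered carbon ring of C1, C9, C3, C6, C8 and C7, and the lactone unit now bridges C1 and C6. C1 and C6 are now stereocentres, each with four single bonds.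

The geometries come from B3LYP-D3(BJ)/def2-SVP; the barriers, electronic energies in the gas phase, count from the separated molecules. The barrier of this step: 15.8 kcal/mol at B3LYP-D3(BJ)/def2-SVP; 20.0 kcal/mol at ωB97M-V/def2-TZVP; the move, +4.2 kcal/mol. Over 163 steps of the class, computed alike, that change has a median of +4.7 kcal/mol; its middle eight tenths run from +4.0 kcal/mol to +7.1 kcal/mol: this step lies inside that span. What to allow for on a next step of this class computed alike: 2.4 kcal/mol around the barrier at B3LYP-D3(BJ)/def2-SVP with the class's median added, as in eight of ten or more of these steps. This step's own sum, 20.5 kcal/mol, misses its barrier at ωB97M-V/def2-TZVP by 0.5 kcal/mol: within the allowance; with nothing added the two barriers lie 4.2 kcal/mol apart; this step is one of the 163 steps counted.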